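`C[c:3]1[n:8][s:6][c:9](=O)[o:5]1`

Student: How can one reaction have several barriers, and which number is "the barrier" for this ring opening?

Tutor: Two bonds have to break, C3-O5 and S6-C9, and two others change their order, C3-N8 and C9-O5. Here is the whole reaction: `C[c:3]1[n:8][s:6][c:9](=O)[o:5]1>>C[C:3]#[N+:8][S-:6].O=[C:9]=[O:5]`. The reactant, `C[c:3]1[n:8][s:6][c:9](=O)[o:5]1`, is a five-membered ring. C3 carries the methyl group, and C9 carries the oxygen outside the ring. Once C3-O5 and S6-C9 are gone, the ring is open and two molecules leave. C3, N8 and S6 end up in `C[C:3]#[N+:8][S-:6]`, drawn with a triple bond between C3 and N8, a positive charge on N8 and a negative charge on S6. C9 and O5 end up in `O=[C:9]=[O:5]`, where C9-O5 rises to a double bond. No bond forms between atoms that were apart.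

Each number we meet belongs to the one saddle point of this step. How high does that saddle point lie above the reactant? Does the figure move when the energy is taken at another level on the same geometries? What does a continuum solvent do to it?

A figure needs a convention. Here is ours: barriers are counted from the reactant at its lowest located minimum; unless something else is named they are given in electronic energy, in the gas phase, at ωB97M-V/def2-TZVP//B3LYP-D3(BJ)/def2-SVP. For this step the calculation gives a 40.1 kcal/mol barrier in electronic energy above the reactant at its lowest located minimum at ωB97M-V/def2-TZVP//B3LYP-D3(BJ)/def2-SVP in the gas phase.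

Now keep the structures and change the level of theory: on the geometries optimised at B3LYP-D3(BJ)/def2-SVP, the saddle point's and those of the minima on both sides, the barrier in electronic energy above the reactant at its lowest located minimum in the gas phase comes to 33.5 kcal/mol at B3LYP-D3(BJ)/def2-SVP, 34.5 kcal/mol at B3LYP/6-31G(d), 36.8 kcal/mol at ωB97X-D/6-311+G(d,p) and 40.1 kcal/mol at ωB97M-V/def2-TZVP. One of these entries can also be written as a shift. Set against B3LYP-D3(BJ)/def2-SVP, ωB97X-D/6-311+G(d,p)//B3LYP-D3(BJ)/def2-SVP raises the barrier, counted from the reactant at its lowest located minimum, by 3.4 kcal/mol, both in electronic energy in the gas phase.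

Solvent comes last, with four shifts to go through. To begin, going from the gas phase to a conductor-like polarizable continuum model of acetonitrile at B3LYP-D3(BJ)/def2-SVP, in electronic energy, lowers the barrier, counted from the reactant at its lowest located minimum, by 2.7 kcal/mol. Next, going from the gas phase to the SMD (solvation model based on density) continuum model of acetonitrile at B3LYP-D3(BJ)/def2-SVP, in electronic energy, lowers the barrier, counted from the reactant at its lowest located minimum, by 3.3 kcal/mol. Then, going from the gas phase to a conductor-like polarizable continuum model of toluene at B3LYP-D3(BJ)/def2-SVP, in electronic energy, lowers the barrier, counted from the reactant at its lowest located minimum, by 1.4 kcal/mol. Finally, going from the gas phase to the SMD (solvation model based on density) continuum model of toluene at B3LYP-D3(BJ)/def2-SVP, in electronic energy, lowers the barrier, counted from the reactant at its lowest located minimum, by 1.9 kcal/mol.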